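The forecaster thought at once of two open molecules closing a ring. Read off the drawing, partner A is `[CH2-:3]/[N+:6](C)=[CH:1]/C#N`, which bears C1, C3 and N6, and partner B is `[CH2:8]=[C:5](C)OC`, which bears C5 and C8. The product `CO[C@@:5]1(C)[CH2:8][CH2:3][N:6](C)[C@H:1]1C#N` holds a five-membered ring in which C1, N6 and C3 come from partner A and C5 and C8 from partner B. Two bonds form, C1-C5 and C3-C8, and none breaks. C1 carries the cyano group. C3 is an unsubstituted methylene end. C5 carries the methoxy group and a methyl group. C8 is the other methylene end.

How would the two ends of each partner pair up in time? The forecaster reasoned that the cyano group would drain electron density from the ylide. It reasoned that the methoxy group would push density onto C8 and make that carbon the nucleophilic end of the alkene. That carbon was expected to reach for C3 as the open and electrophilic end of the ylide. The forecaster concluded that C3-C8 should be the shorter of the two forming bonds at the transition state. The bond C1-C5 was expected to stay longer, since the forecaster thought that the substituents on C5 and a partial positive charge there would hold it back.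

How high should the climb be, and where on the path should its top lie? The forecaster judged the ylide to be a reactive, high-energy species and the enol ether a good partner for it. A low barrier was therefore expected, with a transition state in which both new bonds would still be long.

Now to the geometry of the exo saddle point. Endo and exo go by the alkene's methyl group here, and not by its ether group. The optimised structure has C3-C8 measuring 2.24 Å at the transition state. On this contact, the forecast of 2.15 Å for C3-C8 was 0.09 Å too short, which counts as a hit.

The other contact comes next, and the same structure shows C1-C5 measuring 2.60 Å. The forecast of 2.55 Å for C1-C5 was 0.05 Å too short, which counts as a hit.

For the height of the climb a convention is needed: what follows is electronic energy at ωB97M-V/def2-TZVP on geometries from B3LYP-D3(BJ)/def2-SVP in the gas phase wherever nothing else is named, with each barrier counted from the separated molecules. The calculation gives a barrier in electronic energy above the separated molecules at ωB97M-V/def2-TZVP//B3LYP-D3(BJ)/def2-SVP in the gas phase that comes to 8.1 kcal/mol. Set against that number, the blind forecast of 9.5 kcal/mol for the barrier in electronic energy above the separated molecules at ωB97M-V/def2-TZVP//B3LYP-D3(BJ)/def2-SVP in the gas phase was 1.4 kcal/mol too high, which counts as a hit.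

What remains is where on the path the saddle point stands. A word on terms: by bond order is meant the Wiberg bond order in the IAO basis, by charge the IAO charge, at B3LYP-D3(BJ)/def2-SVP. By that count, C3-C8 has made 35% of its change in bond order at the transition state, and C1-C5 has made 22% of its change in bond order. As to position, the blind forecast that the transition state would be early holds: the transition state is early.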